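Notes on the fork. The nitrone `CC(=O)/[CH:8]=[N+:9](/C)[O-:5]` carries an acetyl group on C8 and a methyl group on N9, and O5 is the other end of the dipole. The alkyne `c1coc([C:7]#[CH:4])n1` has an oxazolyl ring on C7, while C4 bears only its hydrogen.

Two orientations are possible, and each makes two new bonds. The substituted carbon at oxygen path is `CC(=O)/[CH:8]=[N+:9](/C)[O-:5].c1coc([C:7]#[CH:4])n1>>CC(=O)[C@@H:8]1[N:9](C)[O:5][C:7](c2ncco2)=[CH:4]1`, where C8-C4 and O5-C7 form. The substituted carbon at carbon path is `CC(=O)/[CH:8]=[N+:9](/C)[O-:5].c1coc([C:7]#[CH:4])n1>>CC(=O)[C@H:8]1[N:9](C)[O:5][CH:4]=[C:7]1c1ncco1`, where C8-C7 and O5-C4 form. C8-N9 drops to a single bond and C4-C7 drops from a triple to a double bond on both. Product `CC(=O)[C@H:8]1[CH:4]=[C:7](c2ncco2)[O:5][N:9]1C` has the oxazolyl ring on the ring carbon bonded to O5, and product `CC(=O)[C@@H:8]1[C:7](c2ncco2)=[CH:4][O:5][N:9]1C` has it on the ring carbon bonded to C8. Either product has a five-membered ring made of C8, N9, O5 and the two former alkyne carbons, with the acetyl group still on C8 and the methyl group still on N9.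

Which orientation should go more easily from the structures alone? The forecaster reasoned that the acetyl group on C8 made the nitrone electron-poor and lowered its empty orbital. That orbital should carry its main weight on C8. It reasoned that the filled orbital of the alkyne had its largest weight on C4. That match should join C8 to C4 and send O5 to C7. The forecaster argued that a bond from C8 to C7 would stack two substituents on adjacent forming atoms. It reasoned that O5 closing onto C7 would put developing positive character on the carbon conjugated with the ring. The forecaster judged that both effects would reinforce one another. The forecaster expected that the substituted carbon at oxygen path would have the lower barrier. The forecaster also guessed a size for the gap between the two barriers.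

Unless something else is named, an energy here is an electronic energy at ωB97M-V/def2-TZVP on geometries from B3LYP-D3(BJ)/def2-SVP in the gas phase and a barrier is counted from the separated molecules. The blind forecast that the substituted carbon at oxygen path would have the lower barrier does not hold: the barrier in electronic energy above the separated molecules at ωB97M-V/def2-TZVP//B3LYP-D3(BJ)/def2-SVP in the gas phase on the substituted carbon at oxygen path, 10.7 kcal/mol, is higher than that on the substituted carbon at carbon path, 9.2 kcal/mol. As to the size, the blind forecast of 2.5 kcal/mol for the gap by which the substituted carbon at oxygen path would lie below the other, both barriers taken in electronic energy above the separated molecules at ωB97M-V/def2-TZVP//B3LYP-D3(BJ)/def2-SVP in the gas phase, came out 4.0 kcal/mol too large. Put side by side, the barrier in electronic energy above the separated molecules at ωB97M-V/def2-TZVP//B3LYP-D3(BJ)/def2-SVP in the gas phase of the substituted carbon at oxygen path lies 1.5 kcal/mol above that of the substituted carbon at carbon path. The substituted carbon at carbon path is favoured over the substituted carbon at oxygen path, of the paths computed.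

Now the geometry of the two saddle points. By bond order is meant the Wiberg bond order in the IAO basis, at B3LYP-D3(BJ)/def2-SVP. Both transition states are s-trans at the acetyl group, with its oxygen on the side of its bond to C8 away from C8-N9, and in each the reacting atoms form a ring of five atoms. The transition state is early in both paths.

Taking the two structures one at a time, the optimised geometry has lengths of 2.06 Å for C8-C4 and 2.24 Å for O5-C7 at the transition state of the substituted carbon at oxygen path. In bond order, C8-C4 stands at 41% of its change in bond order, and O5-C7 stands at 24% of its change in bond order. C8-C4 is further along than O5-C7 at the transition state of the substituted carbon at oxygen path.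

The rival structure shows lengths of 2.23 Å for C8-C7 and 2.02 Å for O5-C4 at the transition state of the substituted carbon at carbon path. Its bond orders go like this: C8-C7 stands at 30% of its change in bond order, and O5-C4 stands at 32% of its change in bond order.

As for the two products, the reaction energy in electronic energy between the separate, relaxed molecules of the two sides at ωB97M-V/def2-TZVP//B3LYP-D3(BJ)/def2-SVP in the gas phase on the substituted carbon at oxygen path, -51.9 kcal/mol, is higher than that on the substituted carbon at carbon path, -54.8 kcal/mol.

Last, the method behind the geometries has its own numbers, starting with a 6.7 kcal/mol barrier in electronic energy above the separated molecules at B3LYP-D3(BJ)/def2-SVP in the gas phase on the substituted carbon at oxygen path. Beside it stands a 5.7 kcal/mol barrier in electronic energy above the separated molecules at B3LYP-D3(BJ)/def2-SVP in the gas phase on the substituted carbon at carbon path.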